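Let us start with what stands on the board. The three-atom molecule `[CH:5]#[N+:6][NH-:3]` has one hydrogen on its carbon end C5 and one on its nitrogen end N3, with N6 between them. The alkene `C/[CH:1]=[CH:4]/CC#N` has a methyl group on C1 and a cyanomethyl group on C4. Two ends can meet two alkene carbons in two ways, and that gives us our fork.

On path 2, C5 joins C4 and N3 joins C1: `[CH:5]#[N+:6][NH-:3].C/[CH:1]=[CH:4]/CC#N>>C[C@H:1]1[NH:3][N:6]=[CH:5][C@@H:4]1CC#N`. On path 1, C5 joins C1 and N3 joins C4: `[CH:5]#[N+:6][NH-:3].C/[CH:1]=[CH:4]/CC#N>>C[C@H:1]1[CH:5]=[N:6][NH:3][C@@H:4]1CC#N`. Each path forms two new bonds and closes a ring of five atoms through C1, C4, C5, N6 and N3. What differs is where the groups end up. Path 2 gives `C[C@H:1]1[NH:3][N:6]=[CH:5][C@@H:4]1CC#N`, with the methyl-bearing C1 next to N3, and path 1 gives `C[C@H:1]1[CH:5]=[N:6][NH:3][C@@H:4]1CC#N`, with the cyanomethyl-bearing C4 next to N3.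

What would we say from the structures alone? The forecaster reasoned that the choice would come down to which alkene carbon would accept C5 and which would carry the developing electron deficiency. The forecaster thought that the methyl group would act as an electron donor and that the cyanomethyl group would be mildly withdrawing. The forecaster reasoned that C4 should be slightly the more electrophilic carbon (probably a mistake, as these two groups would tend to make C1 the more electrophilic one) and that C1 should tolerate a partial positive charge better. The forecaster argued that path 2 would meet both demands. Path 1 would reverse them and should pay a little for that. The forecaster expected that the two barriers would lie close and that path 2 would have the lower one.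

Energies are given in electronic energy at ωB97M-V/def2-TZVP//B3LYP-D3(BJ)/def2-SVP in the gas phase and a barrier is counted from the separated molecules, unless something else is named. On the order of the two barriers, the blind forecast that path 2 would have the lower barrier holds: the barrier in electronic energy above the separated molecules at ωB97M-V/def2-TZVP//B3LYP-D3(BJ)/def2-SVP in the gas phase on path 2, 7.6 kcal/mol, is lower than that on path 1, 8.7 kcal/mol. The blind forecast of 1.3 kcal/mol for the gap by which path 2 would lie below the other, both barriers taken in electronic energy above the separated molecules at ωB97M-V/def2-TZVP//B3LYP-D3(BJ)/def2-SVP in the gas phase, came out 0.2 kcal/mol too large, which counts as a hit.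

Setting the two paths side by side, the barrier in electronic energy above the separated molecules at ωB97M-V/def2-TZVP//B3LYP-D3(BJ)/def2-SVP in the gas phase of path 1 lies 1.1 kcal/mol above that of path 2. With that gap on the board, path 2 is favoured over path 1, of the paths computed.

Now let us look at the two saddle points themselves. In each, the reacting atoms form a ring of five atoms. The optimised structure shows C5-C4 at 2.29 Å and N3-C1 at 2.35 Å at the transition state of path 2. Over on the other branch we find C5-C1 at 2.29 Å and N3-C4 at 2.43 Å at the transition state of path 1. For what comes next, bond orders are Wiberg bond orders in the IAO basis and charges are IAO charges, at B3LYP-D3(BJ)/def2-SVP. At the transition state of path 2, C5-C4 and N3-C1 are about equally far along. And where do the two structures stand along their paths? The transition state is early in both paths.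

Turning to the carbon end of the three-atom molecule, the charge on C5 at the transition state of path 2, -0.16 e, and that at the transition state of path 1, -0.14 e, are about the same. At its nitrogen end we read -0.35 e on N3 at the transition state of path 2, and then -0.37 e on N3 at the transition state of path 1.

What about the two products? For these, the reaction energy in electronic energy between the separate, relaxed molecules of the two sides at ωB97M-V/def2-TZVP//B3LYP-D3(BJ)/def2-SVP in the gas phase on path 2, -68.2 kcal/mol, and that on path 1, -67.8 kcal/mol, are about the same. One more comparison belongs on the board: the barrier in electronic energy above the separated molecules at B3LYP-D3(BJ)/def2-SVP in the gas phase on path 2, 4.0 kcal/mol, is lower than that on path 1, 5.3 kcal/mol.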